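Look at the reacting ends of the two molecules. In `C1C[C:8](=[CH2:2])[C:1]1=[CH2:6]` the methylene carbons C2 and C6 stand on C8 and C1, and those two carbons are neighbours in a four-membered ring. Nothing but hydrogen sits on C2 or C6. In `CC(=O)OC[CH:3]=[O:5]` the aldehyde carbon C3 carries one hydrogen and the acetoxymethyl group, and O5 is the carbonyl oxygen. The step as drawn is `C1C[C:8](=[CH2:2])[C:1]1=[CH2:6].CC(=O)OC[CH:3]=[O:5]>>CC(=O)OC[C@@H:3]1[CH2:6][C:1]2=[C:8](CC2)[CH2:2][O:5]1`.

The step drawn here, read from left to right, is a hetero-Diels-Alder reaction of a diene with a heterodienophile.

Two bonds form, C6-C3 and C2-O5, and in the drawn product a ring of six atoms closes, fused to the four-membered ring. On the aldehyde, C3-O5 drops to a single bond. On the diene, C6-C1 drops to a single bond, C8-C2 drops to a single bond, and C1-C8 rises to a double bond.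

A paper quotes a barrier like this one at some particular level, and a synthetic chemist reading it needs to know what that choice is worth. The saddle point and the minima on both sides were optimised at B3LYP-D3(BJ)/def2-SVP, and every other level here is a single point on those geometries. At the saddle point the reacting atoms form a ring of six atoms, and the arrangement is endo, with acetoxymethyl as the reference group. How high is this barrier? How far does the number differ from one level to the next, and in which direction? The setting, unless another is named: electronic energy, B3LYP-D3(BJ)/def2-SVP, the gas phase, with a barrier measured from the separated molecules.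

Start with the level that changes only the basis set: going from B3LYP-D3(BJ)/def2-SVP to B3LYP-D3(BJ)/6-31G(d)//B3LYP-D3(BJ)/def2-SVP, in electronic energy in the gas phase, moves the barrier, counted from the separated molecules, by 0.9 kcal/mol: the two values count as about the same. Staying on that basis set, the next level brings in a new functional: going from B3LYP-D3(BJ)/def2-SVP to M06-2X/6-31G(d)//B3LYP-D3(BJ)/def2-SVP, in electronic energy in the gas phase, raises the barrier, counted from the separated molecules, by 2.6 kcal/mol. Two levels remain on the basis set of the geometry. With the first of them, going from B3LYP-D3(BJ)/def2-SVP to PBE0-D3(BJ)/def2-SVP//B3LYP-D3(BJ)/def2-SVP, in electronic energy in the gas phase, lowers the barrier, counted from the separated molecules, by 2.2 kcal/mol. With the second, going from B3LYP-D3(BJ)/def2-SVP to ωB97X-D/def2-SVP//B3LYP-D3(BJ)/def2-SVP, in electronic energy in the gas phase, raises the barrier, counted from the separated molecules, by 3.2 kcal/mol.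

Those are the shifts, so what are the heights themselves? Level after level on the same structures (the saddle point and the minima on both sides, from B3LYP-D3(BJ)/def2-SVP), the barrier in electronic energy above the separated molecules in the gas phase reads 16.9 kcal/mol at B3LYP-D3(BJ)/def2-SVP, 16.0 kcal/mol at B3LYP-D3(BJ)/6-31G(d), 19.5 kcal/mol at M06-2X/6-31G(d), 14.7 kcal/mol at PBE0-D3(BJ)/def2-SVP and 20.1 kcal/mol at ωB97X-D/def2-SVP.

The energy of the whole step remains, from the two starting molecules to `CC(=O)OC[C@@H]1CC2=C(CC2)CO1`. The calculation places the step at a reaction energy of -24.4 kcal/mol in electronic energy between the separate, relaxed molecules of the two sides at B3LYP-D3(BJ)/def2-SVP in the gas phase. Next in the same order comes a reaction energy of -24.5 kcal/mol in electronic energy between the separate, relaxed molecules of the two sides at B3LYP-D3(BJ)/6-31G(d)//B3LYP-D3(BJ)/def2-SVP in the gas phase. Then stands a reaction energy of -31.0 kcal/mol in electronic energy between the separate, relaxed molecules of the two sides at M06-2X/6-31G(d)//B3LYP-D3(BJ)/def2-SVP in the gas phase. After it comes a reaction energy of -33.3 kcal/mol in electronic energy between the separate, relaxed molecules of the two sides at PBE0-D3(BJ)/def2-SVP//B3LYP-D3(BJ)/def2-SVP in the gas phase. The series closes with a reaction energy of -29.8 kcal/mol in electronic energy between the separate, relaxed molecules of the two sides at ωB97X-D/def2-SVP//B3LYP-D3(BJ)/def2-SVP in the gas phase.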